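Exam question: what happens to the reacting atoms of `[H]/N=[CH:5]\[N:4]=[C:3](N)[NH2:8]>>N[C:3]#[N:4].[H]/N=[CH:5]\[NH2:8]`?

The answer starts from the ring of four atoms at the saddle point: C3, N4, C5 and N8. In this step, as in every member of its class, a carbon-nitrogen bond forms, two carbon-nitrogen bonds break and a carbon-nitrogen double bond becomes a triple bond; the members are steps that start from one molecule, all from a public data set and recomputed here. The class takes in which changing bonds share an atom and leaves out all else in a structure; in size the members go up to 9 non-hydrogen atoms.

The reactant, `[H]/N=[CH:5]\[N:4]=[C:3](N)[NH2:8]`, is an uncharged guanidine. C3 carries two amino groups, one of them with the nitrogen N8, and a double bond to N4. N4 has a single bond to C5, which links the guanidine to the rest of the chain. C5 bears one hydrogen and a double bond to an imine nitrogen that carries a hydrogen of its own. As drawn, the four reacting atoms stand in a row: N8, C3, N4, C5. N8 and C5, the ends of that row, have no bond between them, and they are the pair that must bond. N8-C5 forms. C3-N8 breaks, and C5-N4 breaks, which splits the chain between N4 and C5. C3-N4 rises to a triple bond. In `[N:4]#[C:3]N`, cyanamide, that triple bond is what is new, and C3 bears the other amino group beside it. In `[H]/N=[CH:5]\[NH2:8]`, formamidine, the new bond is N8-C5: C5 now bears N8 as an amino group beside its hydrogen and its imine nitrogen.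

One level throughout, B3LYP-D3(BJ)/def2-SVP, geometries and harmonic frequencies included; 298.15 K, an ideal gas at 1 atm; in this class one molecule passes through the saddle point; each barrier is taken from the minimum at the reactant end of the path. Zero-point energy, thermal enthalpy and entropy all change on the way up; the first two changes, and minus the temperature times the third, make the electronic barrier a free energy of activation. The electronic barrier of this step, 79.1 kcal/mol, becomes 76.9 kcal/mol in free energy: the correction amounts to -2.2 kcal/mol. 36 steps of the class are counted: their median correction is -1.9 kcal/mol, and four of five run from -2.9 kcal/mol to -1.0 kcal/mol; this step's correction lies inside that range. With only the electronic barrier of a further step in hand: take off 1.9 kcal/mol, keep 1.0 kcal/mol as margin; at least four of five counted steps lay inside. Applied here the rule yields 77.2 kcal/mol, the calculation 76.9 kcal/mol; that leaves 0.3 kcal/mol, which is inside the margin.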